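Exam question: which bonds change in `C[Si:7]Cl.Clc1ccccc1[SiH3:9]>>C[Si@@H:7](Cl)[SiH2:9]c1ccccc1Cl`, where does the transition state lie, and how high is the barrier?

Start with the frontier orbitals, where partner A is `C[Si:7]Cl`, which bears Si7, and partner B is `[SiH3:9]c1ccccc1Cl`, which bears H9 and Si9. Partner A has the HOMO of partner A at -6.4 eV at B3LYP-D3(BJ)/def2-SVP and the LUMO of partner A at -2.6 eV at B3LYP-D3(BJ)/def2-SVP. Partner B has the HOMO of partner B at -6.9 eV at B3LYP-D3(BJ)/def2-SVP and the LUMO of partner B at -1.0 eV at B3LYP-D3(BJ)/def2-SVP. How do the two possible pairings of filled and empty orbital compare? The gap from the HOMO of partner B to the LUMO of partner A at B3LYP-D3(BJ)/def2-SVP, 4.3 eV, is smaller than the gap from the HOMO of partner A to the LUMO of partner B at B3LYP-D3(BJ)/def2-SVP, 5.4 eV.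

As drawn, from left to right, this step is an insertion of a silylene into the Si-H bond of a hydrosilane. The silylene in this step bears a chlorine atom on its silicon.

Now read the structures. Si7 carries a methyl group. Si9 bears H9, two further hydrogen atoms and a benzene ring, and a chlorine atom sits on the ring carbon next to the one joined to Si9. Si7-Si9 and Si7-H9 form, and Si9-H9 breaks. H9 therefore leaves Si9 for Si7, and the two silicon atoms end up joined. The other two hydrogen atoms stay bonded to Si9. The open questions concern the geometry of the saddle point, the movement of charge and the energy of the step.

What are the three distances at the saddle point? The optimised structure has 2.43 Å for Si7-Si9 and 1.70 Å for Si7-H9 and 1.73 Å for Si9-H9 at the transition state. The path starts with an Si9-H9 distance of 1.49 Å at the reactant end of the path and ends with an Si7-Si9 distance of 2.36 Å at the product end of the path and an Si7-H9 distance of 1.49 Å.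

Bond orders are Wiberg bond orders in the IAO basis and charges are IAO charges, at B3LYP-D3(BJ)/def2-SVP. How far has each bond come? The saddle point carries a bond order of 0.61 for Si7-Si9 at the transition state, a bond order of 0.57 for Si7-H9 and a bond order of 0.36 for Si9-H9. Here Si7-Si9 has made 65% of its change in bond order, Si7-H9 has made 63% of its change in bond order and Si9-H9 has made 62% of its change in bond order. Si7-H9 and Si9-H9 are about equally far along at the transition state. Where does this point lie between reactants and product? On average the three forming and breaking bonds stand at 63% of their change in bond order at the transition state, and the saddle point is late.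

Which partner gives electrons on the way there? Partner B has given up 0.11 e of charge at the transition state, and partner A has taken up 0.11 e of charge at the transition state. For the silicon of the silylene, the path runs from a charge of 0.49 e on Si7 at the reactant end of the path to a charge of 0.42 e on Si7 at the transition state.

Next comes the energy, and here the level is ωB97M-V/def2-TZVP//B3LYP-D3(BJ)/def2-SVP in the gas phase, energies are told in electronic energy and a barrier is measured from the separated molecules, save where something else is named. How high is the barrier? The calculation arrives at a barrier that comes to 5.0 kcal/mol in electronic energy above the separated molecules at ωB97M-V/def2-TZVP//B3LYP-D3(BJ)/def2-SVP in the gas phase. What does it cost to bend each partner into shape? The electronic distortion energy of partner A at B3LYP-D3(BJ)/def2-SVP in the gas phase, 1.5 kcal/mol, is smaller than that of partner B, 21.5 kcal/mol. For the whole climb, the 1.5 kcal/mol of electronic energy to distort partner A, the 21.5 kcal/mol of electronic energy to distort partner B and the electronic interaction energy of -19.0 kcal/mol between them add up to the barrier of 4.0 kcal/mol in electronic energy above the separated molecules at B3LYP-D3(BJ)/def2-SVP in the gas phase.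

Where does the step end? For the product `C[Si@@H](Cl)[SiH2]c1ccccc1Cl`, the calculation has a reaction energy that comes to -44.5 kcal/mol in electronic energy between the separate, relaxed molecules of the two sides at ωB97M-V/def2-TZVP//B3LYP-D3(BJ)/def2-SVP in the gas phase.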